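How far does the barrier of this step differ from level to level, with the optimised structures kept?

The ring of atoms in which the bonds change has five members at the saddle point, and the reaction as drawn names them by label: `C[N:8]=[N+:7]=[N-:1].C/[CH:2]=[CH:9]\[N+](=O)[O-]>>C[N:8]1[N:7]=[N:1][C@@H:2](C)[C@H:9]1[N+](=O)[O-]`. The five are N8, N7, N1, C2 and C9. The step drawn here, read from left to right, is a 1,3-dipolar cycloaddition of an azide to an alkene. In the azide, N8 carries the methyl group and is bonded to N7, and N7 to N1. In the alkene, C2 carries a methyl group and C9 the nitro group. N8-C9 forms and N1-C2 forms. N8-N7 drops to a single bond, and C9-C2 drops to a single bond.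

The saddle point and the minima on both sides were optimised at B3LYP-D3(BJ)/def2-SVP, and every other level is a single point on those geometries. What does going to each of these levels do to the barrier? How high is the barrier at each one? And what reaction energy does each one give?

Energies are given in electronic energy at B3LYP-D3(BJ)/def2-SVP in the gas phase and a barrier is counted from the separated molecules, unless something else is named. For a change of basis set alone, in electronic energy in the gas phase, the change from B3LYP-D3(BJ)/def2-SVP to B3LYP-D3(BJ)/def2-TZVP//B3LYP-D3(BJ)/def2-SVP raises the barrier, counted from the separated molecules, by 4.5 kcal/mol. Still in the same family of functionals, in electronic energy in the gas phase, the change from B3LYP-D3(BJ)/def2-SVP to B3LYP/6-31G(d)//B3LYP-D3(BJ)/def2-SVP raises the barrier, counted from the separated molecules, by 6.4 kcal/mol. Turning to another functional on the basis set of the geometry, in electronic energy in the gas phase, the change from B3LYP-D3(BJ)/def2-SVP to PBE0-D3(BJ)/def2-SVP//B3LYP-D3(BJ)/def2-SVP moves the barrier, counted from the separated molecules, by 0.6 kcal/mol: the two values count as about the same. The remaining level changes functional and basis set at once, and in electronic energy in the gas phase, the change from B3LYP-D3(BJ)/def2-SVP to M06-2X/6-311+G(d,p)//B3LYP-D3(BJ)/def2-SVP raises the barrier, counted from the separated molecules, by 3.7 kcal/mol.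

Now the barriers themselves, in the same order. The geometry's own level gives a barrier of 11.6 kcal/mol above the separated molecules, in electronic energy at B3LYP-D3(BJ)/def2-SVP in the gas phase. The change of basis set gives a barrier of 16.1 kcal/mol above the separated molecules, in electronic energy at B3LYP-D3(BJ)/def2-TZVP//B3LYP-D3(BJ)/def2-SVP in the gas phase. The next single point gives a barrier of 18.0 kcal/mol above the separated molecules, in electronic energy at B3LYP/6-31G(d)//B3LYP-D3(BJ)/def2-SVP in the gas phase. The other functional on the same basis set gives a barrier of 11.0 kcal/mol above the separated molecules, in electronic energy at PBE0-D3(BJ)/def2-SVP//B3LYP-D3(BJ)/def2-SVP in the gas phase. The remaining level gives a barrier of 15.3 kcal/mol above the separated molecules, in electronic energy at M06-2X/6-311+G(d,p)//B3LYP-D3(BJ)/def2-SVP in the gas phase.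

Now the reaction energies, taken level by level in that order. The calculation starts from a -31.8 kcal/mol reaction energy between the separate, relaxed molecules of the two sides, in electronic energy at B3LYP-D3(BJ)/def2-SVP in the gas phase. Next comes a -24.9 kcal/mol reaction energy between the separate, relaxed molecules of the two sides, in electronic energy at B3LYP-D3(BJ)/def2-TZVP//B3LYP-D3(BJ)/def2-SVP in the gas phase. The third level has a -25.8 kcal/mol reaction energy between the separate, relaxed molecules of the two sides, in electronic energy at B3LYP/6-31G(d)//B3LYP-D3(BJ)/def2-SVP in the gas phase. The fourth has a -39.5 kcal/mol reaction energy between the separate, relaxed molecules of the two sides, in electronic energy at PBE0-D3(BJ)/def2-SVP//B3LYP-D3(BJ)/def2-SVP in the gas phase. The fifth has a -36.7 kcal/mol reaction energy between the separate, relaxed molecules of the two sides, in electronic energy at M06-2X/6-311+G(d,p)//B3LYP-D3(BJ)/def2-SVP in the gas phase.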